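At the reactant end of the path, every bond still stands as drawn on the left of the arrow: `C1C[N+:8]([O-:1])=[CH:5]C1.CN(C)C(=O)[C:9]#[N:6]>>CN(C)C(=O)[C:9]1=[N:6][C@@H:5]2CCC[N:8]2[O:1]1`. As drawn, from left to right, this step is a 1,3-dipolar cycloaddition of a nitrone to a nitrile.

Take the left-hand molecule. It is a five-membered ring of N8, C5 and three methylene groups, with a double bond between N8 and C5 and with O1 bonded to N8. N8 carries a formal positive charge and O1 a formal negative one. The right-hand molecule is an open chain: C9 is triple-bonded to N6, and C9 also bears the dimethylamide group.

Now lay the two sides of the arrow next to each other. Two bonds form, C5-N6 and O1-C9. C5-N8 drops to a single bond. N6-C9 is drawn triple on the left and double on the right. The dimethylamide group stays on C9, and C5 keeps its one hydrogen. The drawn product has two five-membered rings and carries no formal charges. The new ring holds O1, C9, N6, C5 and N8, and C5-N8 is the bond it shares with the old ring.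

That is what a pencil can do. For the rest we need numbers, and two conventions come with them. Unless something else is named, an energy here is an electronic energy at B3LYP-D3(BJ)/def2-SVP in the gas phase, and a barrier is counted from the complex of the two partners. By bond order is meant the Wiberg bond order in the IAO basis, by charge the IAO charge. Along the path the bonds change in one stage.

Put a ruler on the gaps between C5 and N6 and between O1 and C9. 26% into the stretch of the path in which the bonds change, the electronic energy at B3LYP-D3(BJ)/def2-SVP in the gas phase stands at 11.3 kcal/mol above the complex of the two partners; C5-N6 is 2.32 Å long (bond order 0.13), O1-C9 is 2.23 Å long (0.14).

Anyone planning this reaction wants to know where the top of the climb sits on the way. Where does the transition state lie? The transition state lies at 57% of the stretch of the path in which the bonds change. How high does it stand? The two molecules have to get over a barrier of 18.9 kcal/mol in electronic energy above the complex of the two partners at B3LYP-D3(BJ)/def2-SVP in the gas phase. Repeated on the same geometry, the calculation arrives at a barrier of 19.5 kcal/mol in electronic energy above the complex of the two partners at ωB97M-V/def2-TZVP//B3LYP-D3(BJ)/def2-SVP in the gas phase. And how far have the bond changes come at that top? Judged by how far the bond changes have come at the transition state, 42% on average (under 40% early, over 60% late), the transition state is central; the per cent of the stretch says where it lies on the way, which is another measure.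

Take the ruler to C5-N6 and O1-C9 once more. 99% into the stretch of the path in which the bonds change, the electronic energy at B3LYP-D3(BJ)/def2-SVP in the gas phase stands at 5.6 kcal/mol below the complex of the two partners; C5-N6 is 1.53 Å long (bond order 0.94), O1-C9 is 1.40 Å long (0.99). The point at 99% of that stretch is not the path's end: its energy stands 5.7 kcal/mol above the minimum at the product end of the path. The step as a whole has a reaction energy of -11.3 kcal/mol in electronic energy between the minima at the two ends of the path at B3LYP-D3(BJ)/def2-SVP in the gas phase.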